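`CS[C:5](=[S:7])[O:4][c:2]1ccc(-c2cccnc2)cc1`

Start with the drawing. C5 carries three things: a methylthio group, S7 as a doubly bonded sulfur, and O4. O4 joins C5 to C2, a carbon of a benzene ring, and that ring has a pyridine ring on the position para to C2. The reaction as drawn:

`CS[C:5](=[S:7])[O:4][c:2]1ccc(-c2cccnc2)cc1>>CS[C:5]([S:7][c:2]1ccc(-c2cccnc2)cc1)=[O:4]`

As drawn, from left to right, this step is a 1,3 shift of an aryl group from oxygen to sulfur in O-aryl thiono compounds.

Reading the two sides against each other: C2-S7 forms and C2-O4 breaks. O4-C5 rises to a double bond, and C5-S7 drops to a single bond. The methylthio group stays on C5 on both sides, and the pyridine ring stays on the benzene ring. C5 sits between O4 and S7 in both structures, so the aryl group changes ends across that three-atom unit.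

Open points for these notes. How high is the saddle point between the two structures? In which kinds of energy can that height be quoted, and how far apart do those values lie? Where does the count start, and where does the step end?

Convention from here on: unless something else is named, an energy here is an electronic energy at ωB97M-V/def2-TZVP on geometries from B3LYP-D3(BJ)/def2-SVP in the gas phase and a barrier is counted from the reactant at its lowest located minimum.

Bare electronic energy comes first: the calculation finds a barrier that comes to 41.5 kcal/mol in electronic energy above the reactant at its lowest located minimum at ωB97M-V/def2-TZVP//B3LYP-D3(BJ)/def2-SVP in the gas phase. Zero-point energy goes in next, and the step then shows a barrier that comes to 39.8 kcal/mol in electronic energy with zero-point energy above the reactant at its lowest located minimum at ωB97M-V/def2-TZVP//B3LYP-D3(BJ)/def2-SVP in the gas phase.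

The enthalpy of activation is the enthalpy of the transition state minus that of the reactant: electronic energy plus zero-point energy plus thermal energy and the pressure-volume term. For this step the calculation has a barrier that comes to 39.7 kcal/mol in enthalpy above the reactant at its lowest located minimum at ωB97M-V/def2-TZVP//B3LYP-D3(BJ)/def2-SVP in the gas phase. The barrier, counted from the reactant at its lowest located minimum, falls by 1.8 kcal/mol when enthalpy takes the place of electronic energy at B3LYP-D3(BJ)/def2-SVP in the gas phase.

Now free energy, with every mode harmonic: the step carries a barrier that comes to 40.9 kcal/mol in free energy (harmonic, 1 atm) above the reactant at its lowest located minimum at ωB97M-V/def2-TZVP//B3LYP-D3(BJ)/def2-SVP in the gas phase. The barrier, counted from the reactant at its lowest located minimum, moves by 0.6 kcal/mol when free energy (harmonic, 1 atm) takes the place of electronic energy at B3LYP-D3(BJ)/def2-SVP in the gas phase: the two values count as about the same. Switching the standard state gives a barrier that comes to 40.9 kcal/mol in free energy (harmonic, 1 M) above the reactant at its lowest located minimum at ωB97M-V/def2-TZVP//B3LYP-D3(BJ)/def2-SVP in the gas phase.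

Next, the low modes get their own treatment, and the free energy shows a barrier that comes to 40.2 kcal/mol in free energy (low modes after Grimme, 1 atm) above the reactant at its lowest located minimum at ωB97M-V/def2-TZVP//B3LYP-D3(BJ)/def2-SVP in the gas phase. The barrier, counted from the reactant at its lowest located minimum, falls by 1.3 kcal/mol when free energy (low modes after Grimme, 1 atm) takes the place of electronic energy at B3LYP-D3(BJ)/def2-SVP in the gas phase. Switching the standard state here as well gives a barrier that comes to 40.2 kcal/mol in free energy (low modes after Grimme, 1 M) above the reactant at its lowest located minimum at ωB97M-V/def2-TZVP//B3LYP-D3(BJ)/def2-SVP in the gas phase.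

From where is all this counted? One molecule goes in and one comes out. Back in electronic energy, the other zero is the end of the path itself, which brings a barrier that comes to 41.5 kcal/mol in electronic energy above the minimum at the reactant end of the path at ωB97M-V/def2-TZVP//B3LYP-D3(BJ)/def2-SVP in the gas phase.

Last point: where the step leads. The step has a -14.8 kcal/mol reaction energy in electronic energy between the minima at the two ends of the path at ωB97M-V/def2-TZVP//B3LYP-D3(BJ)/def2-SVP in the gas phase. The path shows a -13.5 kcal/mol reaction energy in electronic energy between the minima at the two ends of the path at B3LYP-D3(BJ)/def2-SVP in the gas phase.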